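Let us start with what the forecaster could see, and what not. It had the drawn structures, the list of bonds that change, and the questions; it had no number from any calculation. You have the same view if you look at `C[N:3]1[NH:6][O:4][CH:5](O)[CH2:7]1`. The ring has five atoms: N3, N6, O4, C5 and C7. A methyl group sits on N3, and a hydroxyl group sits on C5. What has to happen? C7-N3 breaks and C5-O4 breaks, and the ring falls apart into `O[CH:5]=[CH2:7]` and `C/[N:3]=[NH+:6]\[O-:4]`.

How did the forecaster go on from there? The forecaster reasoned that the hydroxyl group on C5 would feed electron density into that carbon as C5-O4 stretches. It expected O4 to take up negative charge meanwhile. C5-O4 should therefore be considerably elongated at the saddle point, in the forecaster's view. C7 was thought to be a plain methylene carbon with no such help, so C7-N3 should be stretched only moderately. The forecaster judged the three-atom fragment to be a high-energy species, so the step should cost energy overall. From that it inferred that the transition state should look like the products. For the barrier, the forecaster assumed a typical value for ring openings of this type, and it thought that the hydroxyl group would pull that value toward the bottom of its range.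

Now the calculation. What does the saddle point look like? The reacting atoms form a ring of five atoms, and the path has a single stage. The ring starts with C7-N3 measuring 1.46 Å at the reactant end of the path and C5-O4 measuring 1.40 Å. The calculation then gives lengths of 2.05 Å for C7-N3 and 2.05 Å for C5-O4 at the transition state. To speak of bond orders you need a convention: the charges are IAO charges and the bond orders are of Wiberg's kind, in the IAO basis, at B3LYP-D3(BJ)/def2-SVP. With that in hand, C7-N3 stands at 54% of its change in bond order at the transition state, and C5-O4 stands at 63% of its change in bond order. Across both, the two breaking bonds have made 58% of their change in bond order on average. The carbon-carbon link of the departing fragment appears as C5-C7 with a bond order of 1.41.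

How high is the climb? A word on the convention before the energy: what follows is electronic energy at ωB97M-V/def2-TZVP on geometries from B3LYP-D3(BJ)/def2-SVP in the gas phase wherever nothing else is named, with each barrier counted from the minimum at the reactant end of the path. The calculation gives a barrier of 51.4 kcal/mol in electronic energy above the minimum at the reactant end of the path at ωB97M-V/def2-TZVP//B3LYP-D3(BJ)/def2-SVP in the gas phase. For the whole step it gives a reaction energy of 18.3 kcal/mol in electronic energy between the minima at the two ends of the path at ωB97M-V/def2-TZVP//B3LYP-D3(BJ)/def2-SVP in the gas phase.

Now take the items one at a time. On the carbon-nitrogen distance: the blind forecast of 1.95 Å for C7-N3 at the transition state came out 0.10 Å too short, which counts as a hit. On the carbon-oxygen distance: the forecast of 2.25 Å for C5-O4 came out 0.20 Å too long. On the position of the saddle point along the path: the blind forecast that the transition state would be late does not hold: this is a central transition state. On the barrier: the blind forecast of 33.0 kcal/mol for the barrier in electronic energy above the minimum at the reactant end of the path at ωB97M-V/def2-TZVP//B3LYP-D3(BJ)/def2-SVP in the gas phase came out 18.4 kcal/mol too low.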